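In `Fc1ccccc1[C:7]#[CH:1]` the alkyne carbon C7 carries a benzene ring with fluorine on the ring carbon next to the point of attachment, while the alkyne carbon C1 carries a hydrogen. In `C[B:2](Cl)[Cl:9]` the boron atom B2 carries a methyl group and two chlorine atoms, one of them Cl9. The step as drawn is `Fc1ccccc1[C:7]#[CH:1].C[B:2](Cl)[Cl:9]>>C[B:2](Cl)/[C:7](c1ccccc1F)=[CH:1]\[Cl:9]`. As drawn, from left to right, this step is a haloboration of an alkyne, boron and the halogen adding to one side over four centres. Two bonds form, C7-B2 and C1-Cl9, and one breaks, B2-Cl9, while C7-C1 is drawn triple on the left and double on the right. Boron keeps its methyl group and the other chlorine, and the ring stays on C7.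

One saddle point lies between these two ends. How high is it? Does the number depend on the kind of energy quoted? Does it depend on the point from which the count begins? A convention comes first: unless something else is named, an energy here is an electronic energy at ωB97M-V/def2-TZVP on geometries from B3LYP-D3(BJ)/def2-SVP in the gas phase and a barrier is counted from the separated molecules. On that footing the calculation finds a 17.8 kcal/mol barrier in electronic energy above the separated molecules at ωB97M-V/def2-TZVP//B3LYP-D3(BJ)/def2-SVP in the gas phase.

Electronic energy is the first of several kinds that can be quoted. Zero-point energy is the vibrational energy that a molecule keeps even in its lowest vibrational state. With this term the saddle point carries an 18.7 kcal/mol barrier in electronic energy with zero-point energy above the separated molecules at ωB97M-V/def2-TZVP//B3LYP-D3(BJ)/def2-SVP in the gas phase. The barrier, counted from the separated molecules, moves by 0.9 kcal/mol when electronic energy with zero-point energy takes the place of electronic energy at B3LYP-D3(BJ)/def2-SVP in the gas phase: the two values count as about the same. Enthalpy is the next kind, and it yields an 18.1 kcal/mol barrier in enthalpy above the separated molecules at ωB97M-V/def2-TZVP//B3LYP-D3(BJ)/def2-SVP in the gas phase. The barrier, counted from the separated molecules, moves by 0.3 kcal/mol when enthalpy takes the place of electronic energy at B3LYP-D3(BJ)/def2-SVP in the gas phase: the two values count as about the same. The step to free energy brings a 32.4 kcal/mol barrier in free energy (harmonic, 1 atm) above the separated molecules at ωB97M-V/def2-TZVP//B3LYP-D3(BJ)/def2-SVP in the gas phase. The barrier, counted from the separated molecules, rises by 14.6 kcal/mol when free energy (harmonic, 1 atm) takes the place of electronic energy at B3LYP-D3(BJ)/def2-SVP in the gas phase. The treatment of low modes enters next, with a 32.9 kcal/mol barrier in free energy (low modes after Grimme, 1 atm) above the separated molecules at ωB97M-V/def2-TZVP//B3LYP-D3(BJ)/def2-SVP in the gas phase. The barrier, counted from the separated molecules, rises by 15.1 kcal/mol when free energy (low modes after Grimme, 1 atm) takes the place of electronic energy at B3LYP-D3(BJ)/def2-SVP in the gas phase. What does the standard state do? The harmonic treatment then comes out as a 30.5 kcal/mol barrier in free energy (harmonic, 1 M) above the separated molecules at ωB97M-V/def2-TZVP//B3LYP-D3(BJ)/def2-SVP in the gas phase. The treatment after Grimme comes out as a 31.0 kcal/mol barrier in free energy (low modes after Grimme, 1 M) above the separated molecules at ωB97M-V/def2-TZVP//B3LYP-D3(BJ)/def2-SVP in the gas phase.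

All of these counts begin from the separated molecules. From where else can the count begin? The two partners also form a complex, and this complex offers a zero of its own. Counted from there, the electronic energy gives a 22.9 kcal/mol barrier in electronic energy above the complex of the two partners at ωB97M-V/def2-TZVP//B3LYP-D3(BJ)/def2-SVP in the gas phase. In free energy, the same zero gives a 24.9 kcal/mol barrier in free energy (low modes after Grimme, 1 atm) above the complex of the two partners at ωB97M-V/def2-TZVP//B3LYP-D3(BJ)/def2-SVP in the gas phase. How far apart do the two zeros lie? Counted from the complex of the two partners the barrier in electronic energy at B3LYP-D3(BJ)/def2-SVP in the gas phase is 7.2 kcal/mol higher than counted from the separated molecules. One caution: in a basis of this size each partner borrows the other's basis functions once the two are close, which lowers the complex and the transition state by a few kcal/mol against the separated molecules (basis-set superposition).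

Where does the step lead? The path has a -8.5 kcal/mol reaction energy in electronic energy between the minima at the two ends of the path at B3LYP-D3(BJ)/def2-SVP in the gas phase. The step ends with a -7.1 kcal/mol reaction energy in electronic energy between the minima at the two ends of the path at ωB97M-V/def2-TZVP//B3LYP-D3(BJ)/def2-SVP in the gas phase.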